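Begin with me at the reactant end of the path, where every bond still stands as drawn. Here is the step: `C[Se@:4](=[O:6])[CH2:5]/[CH:1]=[CH:2]/c1cccnc1>>C[Se:4][O:6][C@H:2](c1cccnc1)[CH:1]=[CH2:5]`. As drawn, from left to right, this step is a [2,3]-sigmatropic rearrangement of an allylic sulfoxide or selenoxide (the Mislow-Evans type).

Take the left side atom by atom. Se4 carries a methyl group, a double bond to O6 and the methylene carbon C5. C5 is joined to C1, C1 carries a double bond to C2, and C2 holds the pyridine ring. Now take the right side. O6 is bonded to C2 and to Se4, Se4 keeps its methyl group, and the double bond now joins C1 and C5 at the end of the chain.

Set the two sides against each other and you can name the changes. C2-O6 is a new bond. C5-Se4 breaks. Se4-O6 drops to a single bond. C2-C1 drops to a single bond. C1-C5 rises to a double bond. The atoms to keep your eye on are C2, C1, C5, Se4 and O6, and at the transition state they form a ring of five atoms.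

You need two conventions for the numbers. For the energies, unless the sentence names something else, read every energy as electronic energy at B3LYP-D3(BJ)/def2-SVP in the gas phase and every barrier as measured from the minimum at the reactant end of the path. For the bonds, by bond order is meant the Wiberg bond order in the IAO basis.

Now let us walk the path together, and you can put the questions as we go. What do C2-O6 and C5-Se4 show on the climb? In the calculation, at 25% of the stretch of the path in which the bonds change, the electronic energy at B3LYP-D3(BJ)/def2-SVP in the gas phase is 5.4 kcal/mol above the minimum at the reactant end of the path, with C2-O6 at 2.41 Å (bond order 0.13), C5-Se4 at 2.29 Å (0.60).

Where does the transition state lie? The transition state comes at 50% of the stretch of the path in which the bonds change.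

How high does it stand? The climb comes out as an 8.1 kcal/mol barrier in electronic energy above the minimum at the reactant end of the path at B3LYP-D3(BJ)/def2-SVP in the gas phase. Right beside it stands a 16.1 kcal/mol barrier in electronic energy above the minimum at the reactant end of the path at ωB97M-V/def2-TZVP//B3LYP-D3(BJ)/def2-SVP in the gas phase.

Is this transition state early, central or late? Early or late is judged here by the bond orders: on average the two forming and breaking bonds have come 43% of their way at the transition state (early under 40%, late over 60%), which makes it central; the place on the way, in per cent of the stretch, is a second measure.

You should also note the form of the profile as a whole. The path has a single stage.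

And on the other side of the transition state, what do C2-O6 and C5-Se4 show? On the computed path, at 98% of the stretch of the path in which the bonds change, the electronic energy at B3LYP-D3(BJ)/def2-SVP in the gas phase is 5.4 kcal/mol below the minimum at the reactant end of the path, with C2-O6 at 1.48 Å (bond order 0.89), C5-Se4 at 3.08 Å (0.03). From the point at 98% of that stretch the energy has 8.4 kcal/mol yet to fall to the minimum at the product end of the path. Overall, the calculation gives a reaction energy that comes to -13.8 kcal/mol in electronic energy between the minima at the two ends of the path at B3LYP-D3(BJ)/def2-SVP in the gas phase.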